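In the azomethine ylide `C/[N+:3]([CH2-:9])=[CH:5]/C#N`, N3 carries a methyl group and the formal positive charge, C5 carries a hydrogen and a cyano group, and C9 is a methylene end with the formal negative charge. In the alkene `CO[C:7](C)=[CH2:1]`, C7 carries a methoxy group and a methyl group, and C1 is a methylene end. The reaction as drawn is `C/[N+:3]([CH2-:9])=[CH:5]/C#N.CO[C:7](C)=[CH2:1]>>CO[C@:7]1(C)[CH2:9][N:3](C)[C@@H:5](C#N)[CH2:1]1`. As drawn, from left to right, this step is a 1,3-dipolar cycloaddition of an azomethine ylide to an alkene.

The reacting ends of the ylide are C5 and C9, and those of the alkene are C1 and C7. C5-C1 forms between the cyano-bearing carbon and the methylene end of the alkene, and C9-C7 forms between the methylene end of the ylide and the carbon with the methoxy group. C1-C7 drops to a single bond. The double bond that N3 carries in the ylide is a single bond in the product, and N3 and C9 bear no formal charge there. New in the product `CO[C@@:7]1(C)[CH2:1][C@H:5](C#N)[N:3](C)[CH2:9]1` is a five-membered ring of N3, C5, C1, C7 and C9, in which C5 is a stereocentre bearing the cyano group and a hydrogen, and C7 is a second stereocentre bearing the methoxy and methyl groups. The saddle point of this step has the exo shape, with the methyl group on the alkene as the reference group.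

In this class two molecules meet at the saddle point; level, geometries and harmonic frequencies: B3LYP-D3(BJ)/def2-SVP; ideal gases, 298.15 K, 1 atm each; barriers count from the separated molecules. A free energy of activation holds more than the electronic barrier: the changes in zero-point energy and thermal enthalpy, and the entropy change times minus the temperature. In free energy the barrier of this step reads 21.0 kcal/mol, in electronic energy 6.8 kcal/mol: they differ by the correction, +14.2 kcal/mol. +13.6 kcal/mol is the entropy term by itself: where two molecules moved and turned freely, one unit does so at the saddle point, and the rest has become vibration. In the 62 steps counted for this class the median correction is +14.4 kcal/mol, four in five from +13.5 kcal/mol to +15.2 kcal/mol; this step's correction lies inside that range. An estimate for a further step of the class: its electronic barrier and 14.4 kcal/mol on top, give or take 0.9 kcal/mol; at least four counted steps in five bear that out. Applied here the rule yields 21.2 kcal/mol, the calculation 21.0 kcal/mol; that leaves 0.2 kcal/mol, which is inside the margin.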